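`CC(C)(C)[N+:5](=[CH2:6])[O-:4].OC[C:8]#[CH:7]`

How high is the barrier of the step treated here, and how far does that barrier differ from one setting of the calculation to another at one and the same saddle point?

The nitrone carries a tert-butyl group on N5, and N5 also holds O4 and, by a double bond, the methylene carbon C6. N5 bears the formal positive charge and O4 the formal negative one. The second molecule is a terminal alkyne: C7 carries a hydrogen, C8 carries the hydroxymethyl group, and a triple bond joins the two carbons. The reaction as drawn is `CC(C)(C)[N+:5](=[CH2:6])[O-:4].OC[C:8]#[CH:7]>>CC(C)(C)[N:5]1[CH2:6][C:8](CO)=[CH:7][O:4]1`.

The product shows which ends meet: O4 is bonded to C7, and C6 is bonded to C8. The new ring runs from N5 through C6, C8, C7 and O4 back to N5, five atoms in all. The hydroxymethyl group therefore stands on the ring carbon next to the methylene carbon C6, and the hydrogen stays on C7, next to O4. The tert-butyl group stays on N5, and the hydroxyl oxygen is not among the reacting atoms. In the same step C6-C8 forms and O4-C7 forms. C6-N5 drops to a single bond, and C8-C7 drops to a double bond. N5 ends with three single bonds, and neither formal charge remains in the product. At the saddle point the reacting atoms form a ring of five atoms. What remains to settle is the height of the barrier on the way to that ring.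

No structure was relaxed in a solvent: each number there rests on single points at the gas-phase geometries and is set against the gas phase; energies are electronic, at B3LYP-D3(BJ)/def2-SVP, the barrier counted from the complex of the two partners; 0.5 kcal/mol or less counts as about the same. The calculation finds a barrier of 15.5 kcal/mol in the gas phase for this step. In the conductor-like model acetonitrile raises the barrier by 1.6 kcal/mol and toluene raises it by 0.9 kcal/mol. In SMD acetonitrile raises the barrier by 1.2 kcal/mol and toluene raises it by 0.7 kcal/mol. For each solvent the two continuum models, the conductor-like one and SMD, give barriers within 0.5 kcal/mol of each other. By charge is meant the IAO charge. The labelled atoms are O4, N5 and C6 of the nitrone and C7 and C8 of the alkyne as drawn; at them C6-C8 and O4-C7 form, C6-N5 drops to a single bond, C8-C7 drops to a double bond, and N5-O4 is drawn as a single bond on both sides. The labelled atoms bear 0.29 e less charge, whatever its sign, at the transition state than at the reactant end of the path. Of every 100 steps computed alike whose labelled atoms bear over 0.10 e less charge, signs aside, at the transition state, acetonitrile in the conductor-like model lowers the barrier in 31, leaves it about the same in 36 and raises it in 33: this step is one of the 33 with the higher barrier; in SMD acetonitrile raises this step's barrier.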